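In the reaction `N#C[S@:2](=O)[O:9][CH2:8][C:6]#[CH:5]>>N#C[S@@:2](=O)([CH:5]=[C:6]=[CH2:8])=[O:9]`, a cyano group and a doubly bonded oxygen sit on the reacting sulfur S2, and a methylene carbon, C8, stands next to the alkyne carbon C6. The step drawn here, read from left to right, is a [2,3] rearrangement of a propargyl sulfinate to an allenyl sulfone. On the reactant side, S2 is singly bonded to O9, and O9 links it through C8 to an alkyne whose terminal carbon, C5, bears one hydrogen. On the product side, S2 carries four groups, one of them the allenyl chain, in which C5 keeps its one hydrogen and C8 is a methylene end. The new bond is C5-S2, which joins sulfur to the alkyne terminus of the reactant. C8-O9 is gone. O9-S2 rises to a double bond, and C6-C8 rises to a double bond. C5-C6 is drawn triple in the reactant and double in the product.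

Electronic energies in the gas phase are used throughout; one set of geometries, optimised at B3LYP-D3(BJ)/def2-SVP, serves both levels; reaction energies are differences between the reactant and the product, each at its lowest located minimum. This step's reaction energy is -6.9 kcal/mol at M06-2X/def2-TZVP and -10.1 kcal/mol at ωB97M-V/def2-TZVP: a shift of -3.2 kcal/mol. Within the class, over 78 counted steps, the shift has its median at -3.1 kcal/mol; -3.6 kcal/mol to -2.5 kcal/mol holds eight of ten; among those counted, this step lies inside that span. Given a further step of the class, its reaction energy at M06-2X/def2-TZVP less 3.1 kcal/mol stands for the one at ωB97M-V/def2-TZVP, usually to within 0.6 kcal/mol (how far that span reaches from its median); what the margin covers is the shift's spread among the counted steps, not the error of either level. On this step: -6.9 kcal/mol less 3.1 kcal/mol gives -10.0 kcal/mol; the value computed at ωB97M-V/def2-TZVP is -10.1 kcal/mol; the two values lie 0.1 kcal/mol apart, inside the margin.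

How often such an estimate holds was counted on some computed cases of the class; for further cases it may hold less often.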